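How far along its path does the saddle point lie when this compound sheds carbon dioxide, and where does that stand among steps of its kind?

Let us start with what the drawing itself offers, the groups on and next to the reacting atoms: `COc1ccc(-c2cc[c:5](-[c:3]3[n:8][o:9][c:7](=O)[o:2]3)cn2)cc1>>COc1ccc(-c2cc[c:5]([N:8]=[C:3]=[O:2])cn2)cc1.O=[C:7]=[O:9]`.

As drawn, from left to right, this step is a loss of carbon dioxide from a dioxazolone to an isocyanate (the Lossen type).

The reactant has three rings in a row. At one end stands a benzene ring with a methoxy group, in the middle a pyridine ring, and at the other end the dioxazolone. The dioxazolone is a five-membered ring.

Walk round it atom by atom. C3 is double-bonded to N8, N8 is bonded to O9, O9 to C7, C7 to O2, and O2 closes the circuit back to C3. C7 also carries a carbonyl oxygen outside the ring, and that oxygen has no label. N8, O9 and O2 bear no group beyond their ring bonds. C3 bears the one substituent of this ring: the pyridine ring, attached through C5-C3.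

C5 is a carbon of the pyridine ring. Its two neighbours in that ring each carry a hydrogen, and one of them is bonded to the ring nitrogen. The carbon opposite C5 is bonded to the same ring nitrogen on its other side, and it bears the methoxyphenyl group. The methoxy group stands para on the benzene ring, so the whole aryl arm lies at the far end of the pyridine ring from C5.

Now the bonds. One bond forms: C5-N8. Three bonds break: C5-C3, N8-O9 and C7-O2. The pyridine carbon C5 is bonded to C3 on the left of the arrow and to N8 on the right, so the pyridine ring has moved from carbon to nitrogen. With N8-O9 and C7-O2 broken, the five-membered ring is open and splits into two pieces. C3-O2 rises to a double bond, and C3 now stands between N8 and O2 in the isocyanate group on C5. O9-C7 rises to a double bond as well, and C7 departs with O9 and its unlabelled oxygen as carbon dioxide. The methoxyphenyl group and the pyridine ring appear unchanged on the product side.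

At B3LYP-D3(BJ)/def2-SVP in the gas phase: electronic energies, counted from the minimum at the reactant end of the path; a bond's progress is the share made of its change in Wiberg bond order between the path's two ends.

The barrier comes to 41.2 kcal/mol, the reaction energy to -45.6 kcal/mol.

At the saddle point C5-N8 measures 2.13 Å (bond order 0.18), C5-C3 measures 1.52 Å (bond order 0.86), N8-O9 measures 1.95 Å (bond order 0.34) and C7-O2 measures 2.06 Å (bond order 0.23).

There the four forming and breaking bonds have come 45% of their way on the mean; in its class, 65 steps computed alike, the median is 45% and eight of ten lie between 44% and 46%: this step lies at that median.

Of these steps the half with a reaction energy of -46.0 kcal/mol or under has its saddle points at a median of 45%, the other half at 46%: within a point of each other: in this class the two halves do not part; this step is of the less downhill half.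

Three classes computed alike, in the order of their median reaction energies, each with that median and with the median of how far the bonds have come at its saddle points: this step's class, 65 steps: -46.0 kcal/mol, 45%; a 1,3-dipolar cycloaddition of an azimine to an alkene, 45 steps: -26.9 kcal/mol, 39%; a four-electron ring opening of a 1-azetine, 284 steps: -6.2 kcal/mol, 46%.

A next step of this step's class has one point to allow for around the class's median: eight of ten or more of its steps keep within that.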